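The forecaster thought first of a group transfer around a ring of reacting atoms, with a carbon group as the migrating piece where a hydrogen would usually move. The forecaster reasoned that a carbon atom should bridge two partners poorly, and that its old and its new bond would both be long at the saddle point. The forecaster argued that the amide carbonyl could take up charge gathering on the migrating carbon, and it thought that the lone pair on nitrogen would push toward the neighbouring carbon. That help was expected to soften the barrier only in part, since two sigma bonds would break and two would form. The breaking carbon-carbon bond should therefore be well stretched at the saddle point, and the forming bond to hydrogen should still be long. The forecaster judged bond breaking and bond making to be roughly balanced, and it judged that the products would lie only mildly below the reactants. A transition state central between the two sides was what it expected.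

What do the structures themselves say? The reactants are propene, `C[CH:6]=[CH2:8]`, and the amino amide `C[CH:2]([C:3](N)=O)[NH2:4]`. The products are the imine `[H]/[N:4]=[CH:2]\C` and the amide `C[CH:6]([C:3](N)=O)[CH3:8]`. C6-C3 forms and C8-H4 forms. C3-C2 breaks and H4-N4 breaks. The reacting atoms make a ring of six at the transition state. Before any number can be weighed, it has to be known where it comes from.

The RGD1 data set gives the saddle point and the energies: electronic energies at B3LYP-D3/TZVP in the gas phase, each side as the set optimised it, each molecule on its own. Ours, on the set's geometries, are the bond orders (Wiberg, IAO basis) and the IAO charges, at B3LYP-D3(BJ)/def2-SVP. The set assigned the saddle point to this reaction with a trained classifier, and it reports no path followed from it at a DFT level.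

How long is the breaking carbon-carbon bond at the saddle point? The optimised structure has C3-C2 at 2.19 Å at the transition state. On that distance: the forecast of 2.20 Å for C3-C2 came out 0.01 Å too long, which counts as a hit. What of its counterpart, the bond that takes the carbamoyl carbon up? There the geometry shows C6-C3 at 1.88 Å.

The hydrogen is the next thing to ask about. Where does H4 sit between N4 and C8? The calculation finds H4-N4 at 1.07 Å and C8-H4 at 1.85 Å. The forecast of 1.40 Å for C8-H4 came out 0.45 Å too short.

Lengths of different kinds of bond are hard to set side by side. What is needed is each bond's share of its own change. For the carbon pair: C3-C2 has made 64% of its change in bond order, and C6-C3 has made 59% of its change in bond order. For the hydrogen pair: H4-N4 has made 18% of its change in bond order, and C8-H4 has made 15% of its change in bond order. Between the two pairs, at the transition state, C3-C2 is further along than H4-N4, and at the transition state, C6-C3 is further along than C8-H4. The two bonds that only change their order have a bond order of 1.34 for C2-N4 at the transition state and a bond order of 1.36 for C6-C8.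

Where does the saddle point stand as a whole? Over the ring, the four forming and breaking bonds have made 39% of their change in bond order on average. As to its position, the blind forecast that the transition state would be central does not hold: the transition state is early.

Only the energies remain. How do the two sides compare? The data set has a reaction energy of -4.1 kcal/mol. For the way back it has a reverse barrier of 71.1 kcal/mol above the separate products. How high is the climb in the forward direction? It comes out as a 67.0 kcal/mol barrier above the separate reactants. Against that figure, the blind forecast of 50.0 kcal/mol for the barrier came out 17.0 kcal/mol too low.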